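Two new bonds have to be made in `C[C:7]([CH:1]=[CH2:4])=[CH2:2].c1cc(C[CH:3]=[O:6])co1>>C[C:7]1=[CH:1][CH2:4][C@H:3](Cc2ccoc2)[O:6][CH2:2]1`: C4-C3 and C2-O6. Read the labels across the arrow. In the diene, C1 is joined to C4 by a double bond and C7 to C2 by another, and C7 carries the methyl group. In the aldehyde, C3 is doubly bonded to O6 and carries a methylene that leads to the furan ring. On the product side, C4-C1 drops to a single bond, C7-C2 drops to a single bond, and C3-O6 drops to a single bond, while C1-C7 rises to a double bond. The new ring has six members, C7, C1, C4, C3, O6 and C2, with one oxygen in it.

As drawn, from left to right, this step is a hetero-Diels-Alder reaction of a diene with a heterodienophile.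

At the transition state the reacting atoms form a ring of six atoms, and its shape is exo. How high is the pass between the two starting molecules and this ring? And once a height is quoted, what exactly has been quoted? The same saddle point carries several numbers, all correct, and each needs its name beside it.

What follows is electronic energy at ωB97M-V/def2-TZVP on geometries from B3LYP-D3(BJ)/def2-SVP in the gas phase, with each barrier counted from the separated molecules, wherever nothing else is named. Bare electronic energy is where the walk starts: the saddle point carries a 26.9 kcal/mol barrier in electronic energy above the separated molecules at ωB97M-V/def2-TZVP//B3LYP-D3(BJ)/def2-SVP in the gas phase. Next the zero-point energy goes in, and the calculation reaches a 28.9 kcal/mol barrier in electronic energy with zero-point energy above the separated molecules at ωB97M-V/def2-TZVP//B3LYP-D3(BJ)/def2-SVP in the gas phase. Enthalpy is the next kind, with a 28.0 kcal/mol barrier in enthalpy above the separated molecules at ωB97M-V/def2-TZVP//B3LYP-D3(BJ)/def2-SVP in the gas phase. Free energy with every vibration treated as harmonic brings a 42.0 kcal/mol barrier in free energy (harmonic, 1 atm) above the separated molecules at ωB97M-V/def2-TZVP//B3LYP-D3(BJ)/def2-SVP in the gas phase. Read as a shift, going from electronic energy to free energy (harmonic, 1 atm) at B3LYP-D3(BJ)/def2-SVP in the gas phase raises the barrier, counted from the separated molecules, by 15.1 kcal/mol.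

The harmonic picture can be replaced for the soft vibrations. The treatment of low modes after Grimme places the entropy of each vibration between that of a harmonic oscillator and that of a free rotor, the softer the vibration the closer to the rotor, while zero-point energy and enthalpy stay harmonic. With that treatment the calculation arrives at a 42.7 kcal/mol barrier in free energy (low modes after Grimme, 1 atm) above the separated molecules at ωB97M-V/def2-TZVP//B3LYP-D3(BJ)/def2-SVP in the gas phase.

The last setting to change is the standard state. The harmonic treatment then comes to a 40.1 kcal/mol barrier in free energy (harmonic, 1 M) above the separated molecules at ωB97M-V/def2-TZVP//B3LYP-D3(BJ)/def2-SVP in the gas phase. The treatment after Grimme, on that same footing, gives a 40.8 kcal/mol barrier in free energy (low modes after Grimme, 1 M) above the separated molecules at ωB97M-V/def2-TZVP//B3LYP-D3(BJ)/def2-SVP in the gas phase.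

Where does the step lead, once the ring is closed? The step has a reaction energy that comes to -23.8 kcal/mol in electronic energy between the minima at the two ends of the path at B3LYP-D3(BJ)/def2-SVP in the gas phase. The same path has a reaction energy that comes to -25.1 kcal/mol in electronic energy between the minima at the two ends of the path at ωB97M-V/def2-TZVP//B3LYP-D3(BJ)/def2-SVP in the gas phase.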